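The question is which bonds change in the step `CC(=O)OC[C:7](=[O:9])[CH2:2][Si:3](C)(C)C>>CC(=O)OC[C:7]([O:9][Si:3](C)(C)C)=[CH2:2]`, and what the calculation gives for its barrier and for a next step of its class. Si3-O9 forms. Si3-C2 breaks. The step drawn here, read from left to right, is a 1,3-shift of a silyl group from carbon to oxygen. The reactant `CC(=O)OC[C:7](=[O:9])[CH2:2][Si:3](C)(C)C` is a ketone with an acetate ester at its far end. Its carbonyl carbon C7 carries the double bond to O9 and two carbon substituents. On one side stands the methylene carbon C2; on the other stands a second methylene group, whose oxygen belongs to the acetate. C2 bears two hydrogens and Si3. Si3 bears three methyl groups and C2, which makes it the silicon of a trimethylsilyl group. O9 is bonded to C7 alone. The reacting atoms therefore form one open chain, Si3, C2, C7, O9, with Si3 at one end and O9 at the other. The acetate and its methylene group stand on C7 on both sides of the arrow, drawn the same in each. Neither structure holds a ring, and neither carries a formal charge. Along the chain, C2-C7 rises to a double bond and C7-O9 drops to a single bond. The product `[CH2:2]=[C:7](COC(C)=O)[O:9][Si:3](C)(C)C` is a silyl enol ether: what is new in it is the trimethylsilyl group on O9, and C2 is now a methylene end, double-bonded to C7.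
Electronic energies in the gas phase, barriers from the reactant at its lowest located minimum; both levels on geometries from B3LYP-D3(BJ)/def2-SVP. At B3LYP/def2-SVP this step's barrier is 37.4 kcal/mol, at B3LYP-D3(BJ)/def2-SVP 38.0 kcal/mol: a move by +0.6 kcal/mol. Among the 83 steps of its class computed alike the median move is +1.0 kcal/mol; between +0.1 kcal/mol and +1.7 kcal/mol lie eight of ten: this step lies inside that span. Add the class's median to a barrier at B3LYP/def2-SVP: in eight of ten or more of these steps the sum lay within 0.9 kcal/mol of the barrier at B3LYP-D3(BJ)/def2-SVP; on a next step of the class allow for as much. For this step too the sum came within the allowance: 38.4 kcal/mol, 0.4 kcal/mol from its barrier at B3LYP-D3(BJ)/def2-SVP; with nothing added the two barriers lie 0.6 kcal/mol apart; this step is itself among the 83 steps counted.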